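Which bonds have to be made and broken in `C/[N+:2]([O-:7])=[CH:8]/C#N.C[C:3]#[C:5]Br>>C[N:2]1[O:7][C:5](Br)=[C:3](C)[C@@H:8]1C#N`?

As drawn, from left to right, this step is a 1,3-dipolar cycloaddition of a nitrone to an alkyne. Start with the two new bonds: C8-C3 forms and O7-C5 forms. Each of them joins an atom of one molecule to an atom of the other. No drawn bond is lost outright, but two of the drawn bonds change their order. C8-N2 drops to a single bond. C3-C5, a triple bond in the alkyne, ends up as a double bond.

Now take the molecules one at a time, and look at what sits on each reacting atom. The nitrone `C/[N+:2]([O-:7])=[CH:8]/C#N` has N2 at its centre, with a formal positive charge. N2 bears a methyl group, holds O7 with its formal negative charge, and is double-bonded to C8. C8 bears one hydrogen and a cyano group.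

The alkyne `C[C:3]#[C:5]Br` has two reacting carbons. C3 bears a methyl group and C5 bears the bromine. The labels pair the ends in one way: O7 meets the bromine-bearing C5, and C8 meets the methyl-bearing C3. At the saddle point the reacting atoms form a ring of five atoms.

What is new in the product `C[N:2]1[O:7][C:5](Br)=[C:3](C)[C@@H:8]1C#N` is a five-membered ring, closed by the two new bonds. C5 now bears oxygen and bromine, C3 keeps its methyl group and gains C8 as a neighbour, and C8 is a stereocentre with its hydrogen and cyano group. The two formal charges of the nitrone are gone.

On geometries from B3LYP-D3(BJ)/def2-SVP throughout: electronic energies in the gas phase, with barriers from the separated molecules. 20.2 kcal/mol at B3LYP/def2-SVP, 12.2 kcal/mol at B3LYP-D3(BJ)/def2-SVP: this step's barrier moves by -8.0 kcal/mol between the two. Over 194 steps of the class, computed alike, that change has a median of -7.7 kcal/mol; its middle eight tenths run from -9.1 kcal/mol to -6.1 kcal/mol: this step lies inside that span. The barrier at B3LYP/def2-SVP with the class's median added came within 1.6 kcal/mol of the barrier at B3LYP-D3(BJ)/def2-SVP in eight of ten or more of these steps: allow for as much on a next step of the class. For this step too the sum came within the allowance: 12.5 kcal/mol, 0.3 kcal/mol from its barrier at B3LYP-D3(BJ)/def2-SVP.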